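`C=[CH:3]/[N:8]=[C:2](/N)[NH:1]N`

Four atoms make up the ring in which everything happens at the saddle point: N1, C2, N8 and C3. In the starting material `C=[CH:3]/[N:8]=[C:2](/N)[NH:1]N` all of them already sit in a chain. C3, the inner carbon of the vinyl group, is bonded to N8; N8 is double-bonded to C2; and C2 carries N1, the inner nitrogen of the hydrazino group, next to a free amino group. To close the ring at the saddle point, N1 has to reach across to C3.

Reading the whole step, `C=[CH:3]/[N:8]=[C:2](/N)[NH:1]N>>N[C:2]#[N:8].C=[CH:3][NH:1]N`, bond by bond: N1-C3 forms, C3-N8 breaks and N1-C2 breaks. C2 and N8 stay joined and leave as the cyano end of `[N:8]#[C:2]N`, with the amino group still on C2. The vinyl group ends up on N1, giving `C=CNN`. In plain words, the vinyl group is handed from one nitrogen to the other, and the carbon between the two nitrogens departs with the nitrogen that gave the vinyl group up.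

The saddle point and the minima on both sides of it were optimised at B3LYP-D3(BJ)/def2-SVP; every other level was then applied to those same structures. That leaves several things open. How high is the barrier for this four-atom exchange? What does each of the other levels give for it? What does the step cost or return in energy between its two ends? How far does each number stand from the one of the geometry's own level?

A convention comes before any energy: barriers are counted from the minimum at the reactant end of the path; unless something else is named they are given in electronic energy, in the gas phase, at B3LYP-D3(BJ)/def2-SVP.

Now the barriers, one level after another: keeping the structures of the saddle point and of the minima on both sides as B3LYP-D3(BJ)/def2-SVP gave them, the barrier in electronic energy above the minimum at the reactant end of the path in the gas phase is 81.5 kcal/mol at B3LYP-D3(BJ)/def2-SVP, 82.4 kcal/mol at B3LYP/def2-SVP, 79.2 kcal/mol at M06-2X/def2-TZVP and 78.1 kcal/mol at ωB97M-V/def2-TZVP.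

The reaction energies come next, in the same order of levels. The geometry's own level gives a reaction energy of 14.6 kcal/mol in electronic energy between the minima at the two ends of the path at B3LYP-D3(BJ)/def2-SVP in the gas phase. Leaving out the dispersion term yields a reaction energy of 13.5 kcal/mol in electronic energy between the minima at the two ends of the path at B3LYP/def2-SVP//B3LYP-D3(BJ)/def2-SVP in the gas phase. Next stands a reaction energy of 11.7 kcal/mol in electronic energy between the minima at the two ends of the path at M06-2X/def2-TZVP//B3LYP-D3(BJ)/def2-SVP in the gas phase. The fourth entry is a reaction energy of 11.9 kcal/mol in electronic energy between the minima at the two ends of the path at ωB97M-V/def2-TZVP//B3LYP-D3(BJ)/def2-SVP in the gas phase.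

What remains is the distance of each barrier from that of the geometry's own level. As for the dispersion term, at B3LYP-D3(BJ)/def2-SVP, in electronic energy, the D3(BJ) dispersion term moves the barrier, counted from the minimum at the reactant end of the path, by 0.9 kcal/mol, which counts as about the same. For the next level, set against B3LYP-D3(BJ)/def2-SVP, M06-2X/def2-TZVP//B3LYP-D3(BJ)/def2-SVP lowers the barrier, counted from the minimum at the reactant end of the path, by 2.3 kcal/mol, both in electronic energy in the gas phase. And finally, set against B3LYP-D3(BJ)/def2-SVP, ωB97M-V/def2-TZVP//B3LYP-D3(BJ)/def2-SVP lowers the barrier, counted from the minimum at the reactant end of the path, by 3.4 kcal/mol, both in electronic energy in the gas phase.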